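`CC[C:2](C(=O)OC)=[N+:9]=[N-:8].C1[CH:4]=[CH:6]1`

C2-C4 and N8-C6 are the two bonds to make in `CC[C:2](C(=O)OC)=[N+:9]=[N-:8].C1[CH:4]=[CH:6]1>>CC[C@:2]1(C(=O)OC)[N:9]=[N:8][C@@H:6]2C[C@H:4]12`, and nothing has to be broken outright. On the left sits a diazo ester, `CC[C:2](=[N+:9]=[N-:8])C(=O)OC`. C2 carries an ethyl group, the methyl ester group and the nitrogen pair, with N9 attached to C2 and N8 at the open end. As drawn, N9 has the formal plus charge and N8 the formal minus. The partner is cyclopropene, `[CH:6]1=[CH:4]C1`. Its one double bond is C4-C6, and a methylene closes the three-membered ring.

Now read across to the product, `CC[C@:2]1(C(=O)OC)[N:9]=[N:8][C@@H:6]2C[C@@H:4]21`. Matching the ends, I find C2 joined to C4 and N8 joined to C6. C2-N9 drops to a single bond, and C4-C6 drops to a single bond. N9-N8 is drawn double on both sides, and both formal charges are gone from the drawing. Walk round the new ring: C2, N9, N8, C6, C4 and back to C2, which makes five atoms. C4-C6 is the edge this ring shares with the three-membered ring, and that small ring is still there in the product. C2 now has four carbon or nitrogen neighbours: the ethyl group, the ester group, N9 and C4. C4 and C6 each keep their hydrogen. Nothing leaves in this step, and the nitrogen pair stays in the molecule, so every atom of both partners is in the product.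

At the saddle point the reacting atoms form a ring of five atoms, and the ester carbonyl group is s-trans to the reacting C2-N9 double bond. How high is that pass?

No structure was relaxed in a solvent: each number there rests on single points at the gas-phase geometries and is set against the gas phase; energies are electronic, at B3LYP-D3(BJ)/def2-SVP, the barrier counted from the complex of the two partners; 0.5 kcal/mol or less counts as about the same. For this ring closure the calculation finds a barrier of 12.5 kcal/mol in the gas phase. Acetonitrile raises the barrier by 0.1 kcal/mol in the conductor-like model and lowers it by 0.5 kcal/mol in SMD: both count as about the same as in the gas phase. Toluene leaves the barrier unchanged to the tenth of a kcal/mol in the conductor-like model and lowers it by 0.4 kcal/mol in SMD: both count as about the same as in the gas phase. Acetonitrile and toluene leave the barrier about where the other does, 0.1 kcal/mol apart, both in the conductor-like model. The charges are IAO charges. The labelled atoms are C2, the carbon bearing the ethyl and ester groups, the two nitrogens N9 and N8, and the two ring carbons C4 and C6, and the bonds that change at them are C2-C4, N8-C6, C2-N9, C4-C6 and N9-N8, the last in its computed bond order, though it is drawn double on both sides. At the transition state the labelled atoms bear 0.17 e less charge, signs aside, than at the reactant end of the path. Take 100 steps computed alike whose labelled atoms bear over 0.10 e less charge, signs aside, at the transition state: acetonitrile in the conductor-like model lowers the barrier in 31 of them, leaves it about the same in 36 and raises it in 33; this step is among the 36 with about the same barrier; in SMD acetonitrile leaves this step's barrier about the same.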